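The ring of atoms in which the bonds change has to be found before anything else, and the drawing supplies it: `C=C[C:1]#[N+:9][O-:7].FC(F)(F)[N:3]=[CH2:5]>>C=C[C:1]1=[N:9][O:7][CH2:5][N:3]1C(F)(F)F`. In the left-hand molecule with the vinyl group, C1 carries that group and is joined to N9, and N9 is joined to O7. In its partner, N3 carries the trifluoromethyl group and is double-bonded to the methylene end, C5. What has to happen? Two bonds form: C1-N3 and O7-C5. N3-C5 drops to a single bond. C1-N9, drawn triple on the left, stands double on the right. At the saddle point the reacting atoms form a ring of five atoms: C1, N9, O7, C5 and N3. As drawn, from left to right, this step is a 1,3-dipolar cycloaddition of a nitrile oxide to an imine.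

What does the drawing leave open? It names no level of theory, and a barrier is always a barrier at some level. The saddle point and the minima on both sides were optimised at B3LYP-D3(BJ)/def2-SVP in gas phase, and every other level here is a single point on those geometries. Two questions stand open. How high is the barrier at the level of the optimisation? And what do the other levels give on those structures?

Energies are given in electronic energy at B3LYP-D3(BJ)/def2-SVP in the gas phase and a barrier is counted from the separated molecules, unless something else is named. The saddle point as optimised has a 5.2 kcal/mol barrier above the separated molecules, in electronic energy at B3LYP-D3(BJ)/def2-SVP in the gas phase. A sceptic asks next what B3LYP/6-31G(d) gives. On those geometries it yields a 10.4 kcal/mol barrier above the separated molecules, in electronic energy at B3LYP/6-31G(d)//B3LYP-D3(BJ)/def2-SVP in the gas phase. And what of M06-2X/6-31G(d)? On the same geometries it yields a 7.3 kcal/mol barrier above the separated molecules, in electronic energy at M06-2X/6-31G(d)//B3LYP-D3(BJ)/def2-SVP in the gas phase. That leaves M06-2X/6-311+G(d,p). On those geometries it brings a 9.6 kcal/mol barrier above the separated molecules, in electronic energy at M06-2X/6-311+G(d,p)//B3LYP-D3(BJ)/def2-SVP in the gas phase.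

The two sides of the drawing call for the same check: what energy separates them at each level? The optimised minima give a reaction energy of -38.4 kcal/mol between the separate, relaxed molecules of the two sides, in electronic energy at B3LYP-D3(BJ)/def2-SVP in the gas phase. In the order used for the barriers, the single points start with a reaction energy of -34.6 kcal/mol between the separate, relaxed molecules of the two sides, in electronic energy at B3LYP/6-31G(d)//B3LYP-D3(BJ)/def2-SVP in the gas phase. Next comes a reaction energy of -47.9 kcal/mol between the separate, relaxed molecules of the two sides, in electronic energy at M06-2X/6-31G(d)//B3LYP-D3(BJ)/def2-SVP in the gas phase. The last entry is a reaction energy of -42.9 kcal/mol between the separate, relaxed molecules of the two sides, in electronic energy at M06-2X/6-311+G(d,p)//B3LYP-D3(BJ)/def2-SVP in the gas phase.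

One check remains: what is the size and direction of each shift in the barrier, set against the level of the optimisation? In electronic energy in the gas phase, the change from B3LYP-D3(BJ)/def2-SVP to B3LYP/6-31G(d)//B3LYP-D3(BJ)/def2-SVP raises the barrier, counted from the separated molecules, by 5.2 kcal/mol. Next, in electronic energy in the gas phase, the change from B3LYP-D3(BJ)/def2-SVP to M06-2X/6-31G(d)//B3LYP-D3(BJ)/def2-SVP raises the barrier, counted from the separated molecules, by 2.1 kcal/mol. Finally, in electronic energy in the gas phase, the change from B3LYP-D3(BJ)/def2-SVP to M06-2X/6-311+G(d,p)//B3LYP-D3(BJ)/def2-SVP raises the barrier, counted from the separated molecules, by 4.4 kcal/mol.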